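On seeing `O=[C:5]1[CH:4]=[C:8](c2ncco2)[C@@H:7]1Cl>>O=[C:5]=[CH:4]/[C:8](c1ncco1)=[CH:7]/Cl`, the forecaster thought of the four-membered ring on the left and the one ring bond that has to go. You can read the same thing off the drawing. The ring holds C5, C4, C8 and C7. C5 bears the carbonyl oxygen, C7 bears the chlorine, and C8 bears the oxazolyl ring. C5-C7 breaks, C5-C4 rises to a double bond, C8-C7 rises to a double bond, and C4-C8 drops to a single bond. As drawn, from left to right, this step is an electrocyclic ring opening of a cyclobutenone to a vinylketene.

What did the forecaster make of the barrier? It reasoned that the chlorine on C7 would help, since its lone pairs should ease the partly cleaved bond at that end. It thought the oxazolyl ring on C8 would help a little further by spreading charge at the transition state. The opening of the ring was thought to give the reaction its pull as a linear, conjugated ketene forms. The forecaster judged that these aids would bring the barrier down without removing it.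

And the length of the breaking bond? The forecaster expected C5-C7 at the transition state to be stretched beyond a single bond and still unbroken. What about the position of that point on the path? The forecaster reasoned that the product would trade a conjugated enone and a carbon-carbon sigma bond for a ketene. It concluded that the two ends would lie close in energy. The transition state should then be central, about midway between reactant and product.

Now you can turn to the calculation. How long does the breaking bond get? The optimised structures show C5-C7 measuring 1.57 Å at the reactant end of the path and then C5-C7 measuring 2.11 Å at the transition state. The forecast of 2.10 Å for C5-C7 came out 0.01 Å too short, which counts as a hit.

On to the energies: barriers are counted from the minimum at the reactant end of the path; unless something else is named they are given in electronic energy, in the gas phase, at M06-2X/def2-TZVP//B3LYP-D3(BJ)/def2-SVP. How do the two ends of the path compare? The calculation arrives at a reaction energy of -1.6 kcal/mol in electronic energy between the minima at the two ends of the path at M06-2X/def2-TZVP//B3LYP-D3(BJ)/def2-SVP in the gas phase. And what lies between them? The path passes over a barrier in electronic energy above the minimum at the reactant end of the path at M06-2X/def2-TZVP//B3LYP-D3(BJ)/def2-SVP in the gas phase that comes to 25.0 kcal/mol. The blind forecast of 27.0 kcal/mol for the barrier in electronic energy above the minimum at the reactant end of the path at M06-2X/def2-TZVP//B3LYP-D3(BJ)/def2-SVP in the gas phase came out 2.0 kcal/mol too high, which counts as a hit.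

Next, follow the electrons, and note that bond orders are Wiberg bond orders in the IAO basis and charges are IAO charges, at B3LYP-D3(BJ)/def2-SVP. At the carbonyl end of the ring you find 0.37 e on C5 at the reactant end of the path and 0.39 e on C5 at the transition state. At the chlorine end you find -0.15 e on C7 at the reactant end of the path and -0.24 e on C7 at the transition state.

How far have the bonds come? The calculation assigns a bond order of 0.40 for C5-C7, and beside it stands a bond order of 1.34 for C5-C4. The remaining two bonds show a bond order of 1.27 for C8-C7 and a bond order of 1.35 for C4-C8. C5-C7 has covered 58% of the way to its product bond order. Where on the path does this point lie? The blind forecast that the transition state would be central holds: this is a central transition state.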